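Student: How does this step run, and how high is its barrier: `c1([c:8]cc([C@@H](C(=O)NCc2ccc(C(F)(F)F)nc2N2CCC(C)CC2)C)cc1F)N(C[CH:5]=[CH2:1])C(=O)c1ccccc1>>[C@@H](C)(C(=O)NCc1ccc(C(F)(F)F)nc1N1CCC(CC1)C)c1cc(F)c2[c:8](c1)[CH2:1][CH:5]CN2C(c1ccccc1)=O`?

Tutor: Start with the drawing. C8 is the radical carbon of the fluorinated ring, and it stands next to the ring carbon that carries the nitrogen. The fluorine sits on the other neighbour of that nitrogen-bearing carbon. The nitrogen bears a benzoyl group and an allyl group. The methylene of the allyl group joins C5, and C5 is double-bonded to the terminal carbon C1.

In kind, the step is a six-membered ring closure by an aryl radical onto an allyl group. C1-C8 forms, and C1-C5 falls to a single bond. In the product the radical sits on C5.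

The forecaster reasoned that an aryl radical was very reactive. It expected a long forming bond at the transition state, with little change in the alkene. The forecaster argued that the tether had to bend for the radical orbital to reach C1. It reasoned that the tertiary benzamide nitrogen would add some cost. A barrier somewhat above that of an addition between two separate molecules was expected.

Now the transition state. The computed structure has a C1-C8 separation of 2.36 Å in the transition structure and a C1-C5 distance of 1.34 Å in the transition state. The guess of 2.32 Å for C1-C8 proved 0.04 Å too short. For comparison, the alkene carbons of the reactant show C1-C5 of length 1.32 Å at the reactant end of the path. The closed ring shows C1-C8 of length 1.51 Å at the product end of the path and a C1-C5 distance of 1.49 Å at the end of the path.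

Then the energy. Barriers count from the minimum on the reactant side, as gas-phase electronic energy. The source of structures and energies is OrbMol v2, a neural network potential. This step has a barrier that comes to 4.3 kcal/mol. The blind guess of 8.0 kcal/mol for the barrier lay 3.7 kcal/mol too high. For the whole step there is a reaction energy that comes to -40.2 kcal/mol between the path's two minima. The barrier belongs to a single starting conformer. The potential aims to copy ωB97M-V with def2-TZVPD.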